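Which bonds change in `C[C:5]([CH3:8])=[CH:10][CH-:4][N+:9]#[C:2]C#N>>C[C:5](=[CH2:8])/[CH:10]=[CH:4]\[N:9]=[CH:2]\C#N`, and what barrier does the step have? H8-C2 has to be made and H8-C8 has to be broken. As drawn, from left to right, this step is a [1,6] shift of hydrogen from a methyl group, cis to the dipole on the far carbon of the vinyl group, to the nitrile carbon of a C-vinyl nitrile ylide, giving a 2-azatriene. The reactant is a nitrile ylide: C4 carries one hydrogen and the formal negative charge, N9 carries the formal positive charge, and N9 is triply bonded to C2, which bears a cyano group. C4 is also joined to C10, and C10 is double-bonded to C5, which carries two methyl groups, one of them C8 with its H8. In the product, C8-C5 rises to a double bond, C10-C4 rises to a double bond, and C5-C10 drops to a single bond. C2 now bears the former H8 beside its cyano group and is double-bonded to N9, and both formal charges are gone. Counted from the reactant at its lowest located minimum: electronic energies, gas phase, geometries from B3LYP-D3(BJ)/def2-SVP throughout. The barrier of this step: 14.6 kcal/mol at B3LYP/def2-SVP; 13.5 kcal/mol at B3LYP-D3(BJ)/def2-SVP; the move, -1.1 kcal/mol. The class's own record, 166 steps computed alike: a median move of -1.9 kcal/mol, eight of ten from -3.2 kcal/mol to -0.7 kcal/mol: this step lies inside that span. With the median of the class added, the barrier at B3LYP/def2-SVP met the one at B3LYP-D3(BJ)/def2-SVP within 1.3 kcal/mol in eight of ten or more of the counted steps; the same sum and allowance serve for a next step computed alike. This step's own barriers, 14.6 kcal/mol at B3LYP/def2-SVP and 13.5 kcal/mol at B3LYP-D3(BJ)/def2-SVP, differ by 1.1 kcal/mol; the sum with the median, 12.7 kcal/mol, is 0.8 kcal/mol off, within the allowance. This step is itself among the 166 steps counted.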